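`CC[c:2]1[cH:10][cH:9][cH:7][c:1]([O:5][CH2:13][CH:11]=[CH2:6])[cH:12]1>>CC[C:2]1=[CH:10][CH:9]=[CH:7][C:1](=[O:5])[C@H:12]1[CH2:6][CH:11]=[CH2:13]`

`CC(=O)O[c:9]1[cH:7]cc[c:1]([O:5][CH2:13][CH:11]=[CH2:6])[cH:12]1>>CC(=O)O[C:9]1=[CH:7]C=C[C:1](=[O:5])[C@@H:12]1[CH2:6][CH:11]=[CH2:13]`

The pair shown is made of two reactions of a single class: each time, from left to right as drawn, a Claisen-type [3,3]-sigmatropic rearrangement of an allyl vinyl or allyl aryl ether, sulfide or amine.

The ethyl member and the acetoxy member share one reacting unit on the left-hand side: a benzene ring whose C1 bears O5, with O5 joined to the allyl chain of C13, C11 and C6, and with the ring carbon C12 beside C1. On the right-hand side of each stands a cyclohexadienone: a six-membered ring with a ketone at C1, and with C12 bearing one hydrogen and the allyl chain, now attached through C6. In both reactions C12-C6 forms and O5-C13 breaks. C1-O5 rises to a double bond, and so does C13-C11. C11-C6 drops to a single bond, and so does C12-C1.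

The changed group is the ring substituent: an ethyl group on C2 in the ethyl member, and an acetoxy group, attached through its ester oxygen, on C9 in the acetoxy member. On the left-hand side that ring carbon lies next to C12, with C12 between it and C1. On the right-hand side the same carbon, still next to C12, is joined to it by a single bond, C2-C12 in the ethyl member and C9-C12 in the acetoxy member. It carries a ring double bond, C10-C2 in the ethyl member and C7-C9 in the acetoxy member.

One definition serves both members: right-hand side less left-hand side, taken between the reactant and the product, each at its lowest located minimum; the four numbers rest on the structures optimised at B3LYP-D3(BJ)/def2-SVP, on which the harmonic frequencies are computed at the same level; which member has the lower, that is the more negative, reaction energy is said only for differences above 1.0 kcal/mol; what is compared throughout is the reaction energy at B3LYP-D3(BJ)/def2-SVP in the gas phase; in the zero-point-corrected energy each molecule's electronic energy is raised by the zero-point energy of its harmonic vibrations.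

Taken in electronic energy, the reaction energy is 9.2 kcal/mol in the ethyl member's case and 8.3 kcal/mol in the acetoxy member's: a difference of 0.9 kcal/mol, too close to call.

In the zero-point-corrected energy the reaction energy of the ethyl member is 8.9 kcal/mol and that of the acetoxy member 7.6 kcal/mol: a difference of 1.3 kcal/mol, and the acetoxy member lies lower.

The acetoxy member's reaction energy less the ethyl member's equals the energy of an exchange on paper, in which the acetoxy member's reaction runs forwards and the ethyl member's backwards.

On going from electronic energy to the zero-point-corrected energy the reaction energy of the ethyl member shifts by -0.3 kcal/mol, the one of the acetoxy member by -0.7 kcal/mol; that takes the difference from -0.9 kcal/mol to -1.3 kcal/mol: a change of 0.4 kcal/mol.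

For this class the count runs over 1,477 pairs, which draw on 1,515 reactions: the median sizes are 0.4 kcal/mol for the shift of a reaction energy and 0.2 kcal/mol for the change of a difference; in eight pairs out of ten the change stays at 0.4 kcal/mol or less; of 1,083 pairs with a lower member in electronic energy, that member is still the lower in the zero-point-corrected energy in 1,047, the other one in none, and the call is too close in 36; this pair is one of the pairs counted for the class.

Looking ahead to the next pair of this class, the difference in electronic energy is kept as the estimate in the zero-point-corrected energy, with 0.4 kcal/mol either way covering eight cases out of ten; the ranking is kept in 1,047 of 1,083 ranked pairs; one reaction energy alone shifts by 0.4 kcal/mol in the median, at least double the 0.2 kcal/mol of a difference; what is measured is the change of the kind of energy, not the error of the harmonic treatment.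

This pair's own difference changes by 0.4 kcal/mol between the two settings, within the rule's 0.4 kcal/mol; the call is too close in electronic energy; in the zero-point-corrected energy the lower reaction energy belongs to the acetoxy member.

How often such an estimate holds was counted on some computed cases of the class; for further cases it may hold less often.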